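`[Ru:3]<-1([Cl])(<-[C]2N(C(C)=C(N2C)C)C)([Cl])(<-[CH:2](=[CH2:1]1)CC/C(=N/Nc1scc(-c2ccc(OC)cc2)n1)C)=[CH:4]c1ccc(cc1)F>>[Ru:3]1([C@@H:4]([CH2:1][C@H:2]1CC/C(C)=N/Nc1scc(-c2ccc(OC)cc2)n1)c1ccc(F)cc1)([Cl])([Cl])<-[C]1N(C(=C(N1C)C)C)C`

The walk starts at the methoxy group, which sits para on a phenyl ring. That ring hangs from a thiazole ring, next to the ring nitrogen, and the thiazole carbon between sulfur and nitrogen carries the nitrogen-nitrogen link of a hydrazone. The hydrazone carbon bears a methyl group and a chain of two methylene groups, and this chain ends at C2. C2-C1 is a terminal alkene, the part of the chain that reaches the metal. An arrow in the drawing shows a ligand atom that lends electrons to the metal, and neighbouring carbons with arrows are held side-on as one unit. At the start Ru3 bears a tetramethyl imidazolylidene carbene and two chloride ligands. Ru3 also holds C4 by a double bond, and C4 bears a para-fluorophenyl group. What happens here is a cycloaddition of a bound alkene to a ruthenium-carbon double bond. In the drawing C4-C1 forms; the side-on hold of the alkene gives way to a bond from C2 to Ru3, and Ru3, C4, C1 and C2 then make up a ruthenacyclobutane ring. The hydrazone chain stays on C2 and the fluorophenyl group stays on C4, and both carbons are drawn as stereocentres at the end.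

How far apart do C4 and C1 stand at the transition state? Does C1 keep contact with the metal once the ring has closed? What does the passage cost in energy, and where does the end lie against the start?

Both geometries and energies were taken from a neural network potential named OrbMol v2. The complex was taken as a singlet throughout. OrbMol v2 approximates ωB97M-V/def2-TZVPD; a small network trained at this level on like steps corrected geometries and energies alike.

At the saddle point C4-C1 is 2.05 Å, after the step 1.58 Å. C2-C1 moves from 1.36 Å through 1.42 Å at the saddle to 1.57 Å. At the transition state Ru3-C4 measures 1.86 Å; it is 1.82 Å before the step and 1.95 Å after the step. Ru3-C2 is 2.13 Å at the transition state and 1.96 Å after the step. The drawing omits it, but at the end C1 is in contact with Ru3. Ru3-C1 is 2.26 Å at the transition state and 2.20 Å after the step. At the transition state the angle C4-Ru3-C2 comes to 96°; it is 111° before the step and 87° after the step.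

The scale is gas-phase electronic energy, from the first minimum. The step passes over a 3.4 kcal/mol barrier. The barrier is that of a single starting conformer. The end lies 1.7 kcal/mol below the start. The electronic energies hold no zero-point energy.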